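Which groups sit on or next to the reacting atoms? As drawn, the reaction is `CN(C)C(=O)[C@@H:7](C)[C:2](=O)[N:5]=[N+:4]=[N-:3]>>CN(C)C(=O)[C@@H:7](C)[N:5]=[C:2]=O.[N:4]#[N:3]`.

C2 is a carbonyl carbon. It bears its oxygen and is bonded on one side to C7 and on the other to N5. N5 begins a chain of three nitrogens, N5, N4 and N3: this is an azide group, with a formal positive charge on N4 and a formal negative charge on N3, and with C2 it makes up an acyl azide. C7, next to C2, bears a hydrogen, a methyl group and the carbonyl carbon of a dimethylamide group. Two carbonyl groups therefore flank C7, and C7 is a stereocentre.

As drawn, from left to right, this step is a Curtius rearrangement.

Which bonds change between the labelled atoms? The starting material is a single molecule, and the products are two. C7-C2 breaks and C7-N5 forms, so C7 exchanges its bond to carbon for a bond to nitrogen. N5-N4 breaks, which separates the two outer nitrogens from the rest of the molecule. C2-N5 rises to a double bond. N4-N3 rises to a triple bond. Two bonds break and one forms, all in the same step.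

What is new in the products? C7 now carries an isocyanate group through N5, and C2 has double bonds on both sides. The second product is dinitrogen, `N#N`, and neither product has a formal charge.

What stays as it was at C7? The hydrogen, the methyl group and the dimethylamide group remain on this carbon, and it is still a stereocentre in the drawn product, with N5 written in the position that C2 held.

In this class one molecule passes through the saddle point; level, geometries and harmonic frequencies: B3LYP-D3(BJ)/def2-SVP; an ideal gas, 298.15 K, 1 atm; barriers count from the reactant at its lowest located minimum.

From electronic to Gibbs free energy a barrier adds three changes: zero-point energy, thermal enthalpy, and entropy times minus the temperature.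

In electronic energy 34.7 kcal/mol, in free energy 30.4 kcal/mol: this reaction's correction comes to -4.3 kcal/mol.

By itself the entropy term is -1.8 kcal/mol: on one molecule's way to the saddle point, translation and nearly all rotation stay as they were.

220 reactions of the class are counted: their median correction is -3.6 kcal/mol, and four of five run from -4.9 kcal/mol to -3.1 kcal/mol; here it lies inside that range.

Among these reactions a correction of -3.6 kcal/mol brought the electronic barrier to the one in free energy, within a margin of 1.3 kcal/mol, in at least four cases in five.

Here: 31.1 kcal/mol with the median correction, 30.4 kcal/mol by the calculation: 0.7 kcal/mol apart, inside the margin.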